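A: On both sides of this step the six-membered carbon ring keeps its two hydroxyl groups and its two nitrogen groups. The seven-membered ring with its oxygen stays joined to it at the spiro carbon, and the carbon with two methyl groups sits unchanged in the chain.

B: All the change lies at the far end of that chain, on the metal. Here is the step: `[RhH:3]<-1(<-[CH:2](=[CH2:5]1)CC(C)(C)CN[C@@H]1C[C@@H]([C@]2([C@H](O)[C@H]1O)CCC=CCO2)N)(<-[C-]#[O+])(<-[C-:4]#[O+])<-[P](C(C)C)(C(C)C)C(C)C>>[Rh:3](<-[C-]#[O+])([C@@H:2](CC(CN[C@H]1[C@H](O)[C@@H](O)[C@]2(CCC=CCO2)[C@@H](N)C1)(C)C)[CH3:5])(<-[C-:4]#[O+])<-[P](C(C)C)(C(C)C)C(C)C`.

A: Arrows in the drawing mark ligand atoms that lend electrons to the metal, and neighbouring carbons with arrows are held side-on as one unit. At the start Rh3 bears triisopropylphosphine and two carbon monoxide ligands.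

B: The drawing shows an insertion of an alkene into a rhodium-hydrogen bond that gives the branched alkyl. The alkene ends the chain, with C2 carrying the chain and C5 as its bare terminal carbon. In the drawing C5-H3 forms while Rh3-H3 and Rh3-C5 break. Rh3 stays on C2, and C5 ends as a methyl group.

A: The energies and coordinates come from OrbMol v2 (a neural network potential). The alkene starts turned across the bond from Rh3 to H3 and must line up on the way. The forecaster had the structures, the kind of step and a remark on the starting form, and no number.

B: The forecaster took the start for a packed rhodium hydride with a full electron count and judged that turning the alkene came first. It reasoned that this turn gave up much of the electron density the metal pushed back into the alkene, which the carbon monoxide ligands already competed for, so a good part of the cost fell before any hydrogen moved. It then held that hydrogen shifted easily, its spherical orbital bonding in any direction. It weighed the strongly donating phosphine, which enriched the hydride, against that ligand's bulk pressing on the branched carbon forming at C2, and it counted the remote chain as a further strain. For the product it pictured an alkyl with one coordination site fewer, perhaps helped by a weak contact from a carbon-hydrogen bond, and it judged the hindered secondary alkyl weakly held, with relief of crowding offsetting part of that loss. It therefore settled on a barrier somewhat above that of a linear insertion, a step slightly uphill, and a tight saddle joining Rh3, H3 and C5, with Rh3-H3 stretched only modestly and C5-H3 still long.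

A: Now the calculation. OrbMol v2 aims to copy ωB97M-V/def2-TZVPD; a small network trained at that level on like steps corrected the electronic energies. Electronic energies hold no zero-point energy, and a hydrogen moves in this step. One arrangement of the ligands was computed. Gas-phase electronic energy is meant, measured from the first minimum.

B: The computation yields a 16.1 kcal/mol barrier. The barrier comes from a single starting conformer. On the barrier the forecaster named 12.0 kcal/mol, which is 4.1 kcal/mol too low. The second minimum sits 2.3 kcal/mol above the first. The guess for end minus start, 4.0 kcal/mol, ended up 1.7 kcal/mol too high. The product form then faces a return barrier of 13.8 kcal/mol.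

A: Now the bonds that carry the hydrogen. In the reactant form Rh3-H3 is 1.56 Å, at the saddle point 1.62 Å. On Rh3-H3 at the saddle the forecaster offered 1.63 Å, which is 0.01 Å too long. At the saddle point C5-H3 is 1.56 Å, in the product form 1.09 Å. The guess of 1.72 Å for C5-H3 in the transition state lay 0.16 Å too long.

B: The alkene carbons complete the picture. At the transition state Rh3-C5 reads 2.25 Å. Rh3-C2 is 2.16 Å in the transition structure. At the transition state C2-C5 stands at 1.43 Å; it is 1.39 Å in the reactant form and 1.53 Å in the product form.

A: Two angles describe the core, and one carbonyl ligand answers from across the metal. The angle C2-Rh3-H3 measures 76° in the transition structure, and the angle Rh3-H3-C5 is 90° at the transition state. Rh3-C4 goes from 1.92 Å in the reactant form to 1.96 Å at the saddle.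

B: The other steps of the cycle were left out.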